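First the groups next to the metal, in the step itself: `[Rh+2:4]<-1<-2<-3<-4(<-[n:5]5c(-c6ccnc[cH:1]6)nnc6C(OC(C)(C)c56)(C)C)([O:3]C(C(C)(C)C)=[O:2])<-[cH-]5[cH]1[cH]2[cH]3[cH]45>>[Rh+2:4]<-1<-2<-3<-4<-5(<-[cH]6[cH]4[cH-]3[cH]1[cH]26)(<-[O:3]=C(C(C)(C)C)[OH:2])[c:1]1cnccc1-c1[n:5]5c2c(nn1)C(OC2(C)C)(C)C` At the start Rh4 carries cyclopentadienyl and pivalate. The third neighbour is N5, a nitrogen of the triazine ring, and that triazine is fused to a five-membered ring holding one oxygen and four methyl groups. The pyridine ring on the triazine carries C1, with its H1, beside the carbon that joins the two rings. At the start C1 is within reach of Rh4, a contact that is not drawn. Arrows in the drawing mark atoms through which ligands lend electrons to the metal, and neighbouring carbons with arrows are held side-on as one unit. What happens here is a carbon-hydrogen cleavage at rhodium in which a bound carboxylate takes the hydrogen. By the drawing, Rh4-C1 and H1-O2 form, and C1-H1 breaks. Energies and coordinates were produced by OrbMol v2, which is a neural network potential. The start is the form with one carboxylate arm free, and the cost of reaching it from the chelate is left out.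

The forecast saw the structures, the kind of step and a remark on the starting form, and no number. It took the centre for a cationic half-sandwich with an undemanding ring, N5 already bound and O2 free and basic, and it reasoned that with C1 already touching Rh4 the costly steps of opening the carboxylate and bringing the arene to the metal had been paid, leaving only the concerted transfer of H1 to O2. C1 sat on an electron-poor pyridine, further depleted by the triazine, which made its hydrogen fairly acidic and the coming metal-aryl bond strong, and both argued for a modest barrier, although the poor ring donated less to the cationic metal at first. The paired methyl groups beside N5 pressed against the cyclopentadienyl ring and resisted the planar five-membered metal ring, which added a little strain. For the overall energy it weighed neutral pivalic acid, a weaker ligand than anionic pivalate, and the firm hold of a cation on an anion in the gas phase against the strong aryl bond and a possible contact between the acid hydrogen and the aryl carbon, and it settled on a step near thermoneutral and slightly downhill. It pictured a fairly central saddle, with Rh4-C1 almost formed and C1-H1 well stretched.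

Time to see what the calculation says, energies first and atoms after. OrbMol v2 approximates ωB97M-V/def2-TZVPD; a small network trained at this level on like steps corrected the electronic energies. The whole carries a single positive charge overall, with no counterion, and electronic energies hold no zero-point energy, and a hydrogen moves in this step. Numbers mean gas-phase electronic energy, counted from the first minimum. The step opens with a climb of 6.1 kcal/mol to the saddle point. The path began from a single initial conformer. For the barrier the forecast stood at 10.5 kcal/mol, 4.4 kcal/mol too high. The second minimum sits 15.7 kcal/mol below the first, which leaves an activation barrier of 21.8 kcal/mol for the way back. The guess of -1.5 kcal/mol for the end minus the start lay 14.2 kcal/mol too high.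

Now the atoms. C1-H1 is 1.08 Å at the start and 1.25 Å in the transition structure, and H1-O2 goes from 1.41 Å at the saddle to 0.98 Å at the end. Rh4-C1 comes to 2.20 Å in the transition state, against 2.47 Å at the start and 2.03 Å at the end. The guess for Rh4-C1 in the transition state, 2.15 Å, was 0.05 Å too short, and the guess for C1-H1 in the transition state, 1.32 Å, ended up 0.07 Å too long. Rh4-N5 is 2.15 Å at the saddle point, against 2.13 Å at the start and 2.13 Å at the end, and at the start Rh4-O3 is 2.02 Å, at the saddle point 2.06 Å, at the end 2.14 Å. The angle C1-H1-O2 measures 171° in the transition structure, and at the transition state the angle N5-Rh4-C1 is 77°, at the end 79°. At the end the pivalic acid stays on Rh4 through O3, and Rh4, C1, two carbons and N5 make up a five-membered ring. The other steps of the cycle were left out.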